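In the four-membered ring of `CC[C@:8]1(c2ccccc2F)[CH2:9][C:7](=O)[O:2]1`, C8 carries an ethyl group and a phenyl ring with a fluorine beside the point of attachment, and it is bonded to both C9 and O2. C9 is a methylene carbon. C7, its neighbour in the ring, carries the exocyclic carbonyl oxygen and is bonded to O2. The step to be examined is `CC[C@:8]1(c2ccccc2F)[CH2:9][C:7](=O)[O:2]1>>CC[C:8](c1ccccc1F)=[O:2].O=[C:7]=[CH2:9]`.

As drawn, from left to right, this step is a [2+2] cycloreversion of a beta-lactone to a ketene and a carbonyl compound.

Read from the structures, two ring bonds break: C9-C8 and O2-C7. C9-C7 rises to a double bond, and C8-O2 rises to a double bond. The ethyl group and the fluorinated phenyl ring stay on C8, which ends up as the carbonyl carbon of one product, with O2 as its oxygen. C7 and C9 leave as the two carbons of the ketene.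

The saddle point and the minima on both sides were optimised at B3LYP-D3(BJ)/def2-SVP in the gas phase, and every other level here is a single point on those geometries. How high is this saddle point above the lactone? How far does that barrier differ at B3LYP/def2-SVP and at B3LYP-D3(BJ)/def2-TZVP? And what reaction energy does each level assign to the step?

For the energies that follow, barriers are counted from the reactant at its lowest located minimum; unless something else is named they are given in electronic energy, in the gas phase, at B3LYP-D3(BJ)/def2-SVP. Take the dispersion term to begin with: at B3LYP-D3(BJ)/def2-SVP, in electronic energy, the D3(BJ) dispersion term moves the barrier, counted from the reactant at its lowest located minimum, by 0.4 kcal/mol, which counts as about the same. Turning to the basis set, with the dispersion term kept, set against B3LYP-D3(BJ)/def2-SVP, B3LYP-D3(BJ)/def2-TZVP//B3LYP-D3(BJ)/def2-SVP lowers the barrier, counted from the reactant at its lowest located minimum, by 2.1 kcal/mol, both in electronic energy in the gas phase.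

The barriers themselves come next, in the same order of levels. In the calculation, keeping the structures of the saddle point and of the minima on both sides as B3LYP-D3(BJ)/def2-SVP gave them, the barrier in electronic energy above the reactant at its lowest located minimum in the gas phase is 49.3 kcal/mol at B3LYP-D3(BJ)/def2-SVP, 49.8 kcal/mol at B3LYP/def2-SVP and 47.2 kcal/mol at B3LYP-D3(BJ)/def2-TZVP.

The two sides of the step remain, the lactone on one and the carbonyl compound `CCC(=O)c1ccccc1F` with the ketene `C=C=O` on the other. The calculation returns a reaction energy of 27.5 kcal/mol in electronic energy between the separate, relaxed molecules of the two sides at B3LYP-D3(BJ)/def2-SVP in the gas phase. Next in the same order comes a reaction energy of 21.1 kcal/mol in electronic energy between the separate, relaxed molecules of the two sides at B3LYP/def2-SVP//B3LYP-D3(BJ)/def2-SVP in the gas phase. Closing the series stands a reaction energy of 22.1 kcal/mol in electronic energy between the separate, relaxed molecules of the two sides at B3LYP-D3(BJ)/def2-TZVP//B3LYP-D3(BJ)/def2-SVP in the gas phase. Outside that comparison, ωB97M-V/def2-TZVP, which benchmarks usually find more accurate, gives this step a barrier of 56.2 kcal/mol and a reaction energy of +29.3 kcal/mol on the same geometries.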